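`Fc1ccc([C:2]#[N+:5][CH2-:8])cc1.c1coc(C[C:4]#[CH:3])n1>>Fc1ccc([C:2]2=[N:5][CH2:8][CH:3]=[C:4]2Cc2ncco2)cc1`

`Fc1ccc([C:2]#[N+:5][CH2-:8])cc1.COC(=O)OC[C:4]#[CH:3]>>COC(=O)OC[C:4]1=[CH:3][CH2:8][N:5]=[C:2]1c1ccc(F)cc1`

The pair shown is made of two reactions of a single class: from left to right as drawn, a 1,3-dipolar cycloaddition of a nitrile ylide to an alkyne each time.

One group separates the two structures: where the oxazol-2-yl member has an oxazol-2-yl group on its alkyne partner, the methoxycarbonyloxy member has a methoxycarbonyloxy group. The left-hand side of each reaction holds two molecules. One is the same nitrile ylide in both: a para-fluorophenyl ring on C2, C2 triply bonded to N5, and N5 bonded to the methylene end C8, with the formal positive charge on N5 and the formal negative charge on C8. The other is a terminal alkyne, with C3 as its hydrogen-bearing carbon and C4 as the carbon that carries the substituent. The right-hand side of each reaction holds one molecule, which bears no formal charges. That molecule contains a five-membered ring. Two bonds form, C2-C4 and C8-C3, and they close the ring through C2, N5, C8, C3 and C4. The triple bond of the alkyne is gone: C4-C3 stands as a double bond on the right-hand side. The carbon-nitrogen triple bond is gone as well, and a carbon-nitrogen double bond joins C2 and N5 in the ring. The changed group is bonded to none of these atoms. On both sides of both reactions it sits one methylene carbon away from C4, attached to that methylene through a ring carbon in the oxazol-2-yl member and through an oxygen in the methoxycarbonyloxy member.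

Structures are not part of the comparison: reactants and products are those optimised at B3LYP-D3(BJ)/def2-SVP for both levels; lower means further towards the negative; at 1.0 kcal/mol or less apart, two reaction energies are too close to call; either member's reaction energy is a difference between the separate, relaxed molecules of the two sides: right-hand side less left-hand side; neither the kind of energy nor the medium changes: each number is an electronic reaction energy in the gas phase.

At B3LYP/def2-SVP, -83.7 kcal/mol is computed as the reaction energy of the oxazol-2-yl member, -85.0 kcal/mol as that of the methoxycarbonyloxy member; the difference comes to 1.3 kcal/mol, and the lower value belongs to the methoxycarbonyloxy member.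

At B3LYP-D3(BJ)/def2-SVP the oxazol-2-yl member shows a reaction energy of -94.1 kcal/mol, the methoxycarbonyloxy member one of -95.0 kcal/mol: a difference of 0.9 kcal/mol, too close to call.

The difference, the methoxycarbonyloxy member's reaction energy less the oxazol-2-yl member's, is what a formal exchange would cost or give: the methoxycarbonyloxy member's reaction forwards together with the oxazol-2-yl member's backwards.

As the level changes, the oxazol-2-yl member's reaction energy shifts by -10.4 kcal/mol, the methoxycarbonyloxy member's by -10.0 kcal/mol; that takes the difference from -1.3 kcal/mol to -0.9 kcal/mol: a change of 0.4 kcal/mol.

In this class, where 175 pairs of 187 reactions are counted, by size, reaction energies shift by 7.1 kcal/mol in the median and differences change by 0.9 kcal/mol; eight in ten differences change by no more than 1.7 kcal/mol; a lower member can be named at B3LYP/def2-SVP in 109 pairs: at B3LYP-D3(BJ)/def2-SVP the same member is lower in 75, the other in none, and the call is too close in 34; this pair was itself counted.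

For one more pair from the class, the difference at B3LYP-D3(BJ)/def2-SVP can be put equal to the one at B3LYP/def2-SVP, a rule that is off by 1.7 kcal/mol or less eight times out of ten; in 75 of the 109 ranked pairs the lower member stays the same; for a single reaction energy the median shift is 7.1 kcal/mol, two times the difference's 0.9 kcal/mol or more; whether either level is right in itself, these counts do not say.

This pair: a change of 0.4 kcal/mol in the difference, within the 1.7 kcal/mol that covers eight pairs in ten; the methoxycarbonyloxy member lies lower at B3LYP/def2-SVP, while at B3LYP-D3(BJ)/def2-SVP no lower member can be named.

How often such an estimate holds was counted on some computed cases of the class; for further cases it may hold less often.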